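In `C[C:8]1=[CH:4]C[CH:2]=[CH:9]1.N#C[C:7]#[CH:5]>>C[C:8]1=[CH:9][C@H:2]2C[C@@H:4]1[CH:5]=[C:7]2C#N`, the bonds to be made are C4-C5 and C2-C7; no bond breaks, and four others change their order: C8-C9, C4-C8, C9-C2 and C5-C7. The step drawn here, read from left to right, is a Diels-Alder reaction with an alkyne as the dienophile. The diene is `C[C:8]1=[CH:4]C[CH:2]=[CH:9]1`, a five-membered carbon ring. Its double bonds are C4-C8 and C9-C2, joined by the single bond C8-C9, and a ring methylene group links C4 and C2. C4 and C2 are the ends of the diene, each with one hydrogen. C8, the neighbour of C4, bears a methyl group, and C9, the neighbour of C2, bears a hydrogen. The dienophile is `N#C[C:7]#[CH:5]`, a terminal alkyne with the triple bond C5-C7: C5 bears a hydrogen and C7 a cyano group. As drawn, C4 joins C5 and C2 joins C7, so the diene end beside the methyl-bearing carbon meets the hydrogen-bearing alkyne carbon, and the diene end beside C9 meets the cyano-bearing carbon. The reacting atoms form a ring of six atoms at the saddle point. C8-C9 rises to a double bond, while C4-C8 and C9-C2 each drop to a single bond, and C5-C7 is a double bond in the product. The product `C[C:8]1=[CH:9][C@H:2]2C[C@@H:4]1[CH:5]=[C:7]2C#N` holds a new six-membered ring, spanned by the methylene group, which now bridges C2 and C4. These two carbons are stereocentres, each bearing one hydrogen, with the methyl group on the new double bond C8-C9 and the cyano group on the double bond C5-C7. On geometries from B3LYP-D3(BJ)/def2-SVP throughout: electronic energies in the gas phase, with barriers from the separated molecules. At B3LYP/def2-SVP this step's barrier is 16.8 kcal/mol, at B3LYP-D3(BJ)/def2-SVP 9.5 kcal/mol: a move by -7.3 kcal/mol. Eight of ten of the 78 steps of its class computed alike show a move between -9.8 kcal/mol and -7.3 kcal/mol, with a median of -8.5 kcal/mol: this step lies at the upper edge of that span. A next step of this class computed alike: its barrier at B3LYP/def2-SVP plus the class's median, give or take 1.3 kcal/mol, is what to expect at B3LYP-D3(BJ)/def2-SVP: it held in eight of ten or more of these steps. For this step the sum is 8.3 kcal/mol and the barrier at B3LYP-D3(BJ)/def2-SVP 9.5 kcal/mol: 1.2 kcal/mol apart, within the allowance; with nothing added the two barriers lie 7.3 kcal/mol apart; this step is one of the 78 steps counted.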